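The ring where the bonds change holds five reacting atoms at the saddle point, and they come from the two partners of this reaction: `COC(OC)/[C:6](C)=[S+:3]/[O-:2].CC(=O)[C:5]#[CH:4]>>COC(OC)[C@@:6]1(C)[S:3][O:2][CH:4]=[C:5]1C(C)=O`.

Left partner, a sulfine: C6 carries a methyl group and a dimethoxymethyl group and is double-bonded to S3. S3 bears a formal plus charge, and O2, singly bonded to S3, bears a formal minus charge. That gives a chain of three atoms, C6, S3 and O2, with C6 and O2 as its ends.

Right partner, butynone: a terminal alkyne, with hydrogen on C4, the acetyl group on C5 and a triple bond between them.

Which end meets which? The product says it: C6 joins C5, the carbon with the acetyl group, and O2 joins C4, the carbon with the hydrogen. C6-C5 forms and O2-C4 forms in the same step.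

With curved arrows, three electron pairs move round the ring. A lone pair of O2 goes into the new O2-C4 bond, a pair from C5-C4 goes into the new C6-C5 bond, and a pair from C6-S3 ends up on S3. The formal charges on S3 and O2 are gone in the product.

Going round the drawn five-membered ring of the product: C6, S3, O2, C4, C5, with sulfur and oxygen side by side. C4 keeps its hydrogen, C5 keeps the acetyl group, and a double bond joins them. C6 now has four different neighbours and is drawn as a stereocentre. The acetyl carbonyl and both methoxy groups come through as drawn.

How high is the barrier to all this?

Energies are electronic, at B3LYP-D3(BJ)/def2-SVP; the barrier is counted from the complex of the two partners; each number in a solvent rests on single points at the gas-phase geometries and is set against the gas phase; 0.5 kcal/mol or less counts as about the same.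

For this ring closure the calculation gives a barrier of 16.6 kcal/mol in the gas phase.

For acetonitrile, the conductor-like model raises the barrier by 0.6 kcal/mol; SMD raises it by 0.2 kcal/mol: the second counts as about the same as in the gas phase.

For toluene, the conductor-like model raises the barrier by 0.4 kcal/mol; SMD raises it by 0.1 kcal/mol: both count as about the same as in the gas phase.

In the conductor-like model the barrier comes out about the same in acetonitrile and in toluene: 0.2 kcal/mol apart.

The charges are IAO charges.

The labelled atoms are C6, S3 and O2 of the sulfine and C4 and C5 of the alkyne: at them C6-C5 and O2-C4 form, C6-S3 drops to a single bond and C5-C4 drops to a double bond.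

At the transition state the labelled atoms bear 0.48 e less charge, signs aside, than at the reactant end of the path.

Of every 100 steps computed alike whose labelled atoms bear over 0.10 e less charge, signs aside, at the transition state, acetonitrile in the conductor-like model lowers the barrier in 31, leaves it about the same in 36 and raises it in 33: this step is one of the 33 with the higher barrier; in SMD acetonitrile leaves this step's barrier about the same. The def2-SVP basis is too small for the bonds of oxidised sulfur. For steps of this kind the more reliable ωB97M-V/def2-TZVP puts the gas-phase barrier about 7 kcal/mol higher than B3LYP-D3(BJ)/def2-SVP does, which would make it about 24 kcal/mol for this step.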